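Student: How far along its path does the saddle point of this reaction lie, and does the step stand with the others of its kind?

Tutor: Start with what the drawing carries at the reacting atoms, in the reaction `FC(F)(F)[C:9]([CH:8]=[CH2:4])=[O:2].C1CO[CH:6]=[CH:1]C1>>FC(F)(F)[C:9]1=[CH:8][CH2:4][C@H:1]2CCCO[C@H:6]2[O:2]1`.

The step drawn here, read from left to right, is a hetero-Diels-Alder reaction of a heterodiene with an alkene.

The heterodiene is `[CH2:4]=[CH:8][C:9](=[O:2])C(F)(F)F`, a chain of four reacting atoms: C4, C8, C9 and O2. C4 is a methylene end with two hydrogens. C8 carries one hydrogen and is double-bonded to C4. C9 is a carbonyl carbon: it holds O2 by a double bond, is joined to C8 by a single bond, and bears the trifluoromethyl group, the one substituent on this chain. The alkene is `[CH:1]1=[CH:6]OCCC1`, a six-membered ring of five carbons and one oxygen. C6 and C1 are its two alkene carbons, each with one hydrogen. The ring oxygen is bonded directly to C6, and C1 is joined to a ring methylene group. The two ends of this alkene therefore differ: one has an oxygen next to it, the other a carbon.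

Now pair the ends. Two bonds form. C4-C1 joins the methylene end of the heterodiene to the alkene carbon next to the ring methylene group, and O2-C6 joins the carbonyl oxygen to the alkene carbon next to the ring oxygen. C1-C6 drops to a single bond, C4-C8 drops to a single bond, and C9-O2 drops to a single bond, while C8-C9 rises to a double bond. No bond breaks as drawn; these four change only their order.

The product is `FC(F)(F)[C:9]1=[CH:8][CH2:4][C@H:1]2CCCO[C@H:6]2[O:2]1`. Its new six-membered ring runs through C9, C8, C4, C1, C6 and O2, and it shares C1 and C6 with the old ring. C6 now holds two oxygens, O2 and the ring oxygen, and the trifluoromethyl group stays on C9, now a carbon of the ring's double bond. At the saddle point the reacting atoms form a ring of six atoms, and the shape is endo.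

At B3LYP-D3(BJ)/def2-SVP in the gas phase: electronic energies, counted from the complex of the two partners; a bond's progress is the share made of its change in Wiberg bond order between the path's two ends. 18.2 kcal/mol up to the saddle point, -28.8 kcal/mol from end to end of the path. The saddle point in numbers: C4-C1 1.99 Å (bond order 0.51) and O2-C6 2.44 Å (bond order 0.15). 34%: so far, on the mean, the two forming bonds have come at the saddle point; over 165 steps of the class, computed alike, the median is 35%, and the middle eight tenths run from 28% to 42%: this step lies inside that span. Halved at the median of their reaction energies, -29.0 kcal/mol, these steps show a median of 30% at the saddle points of the more downhill half and of 39% in the other half: in this class the bonds have come less far at the saddle points of the more downhill steps; this step is of the less downhill half. Its class beside two others computed alike, in the order of their median reaction energies; each gives that median and the median of how far the bonds have come at the saddle points: a 1,3-dipolar cycloaddition of a nitrone to an alkyne, 223 steps: -43.3 kcal/mol, 31%; this step's class, 165 steps: -29.0 kcal/mol, 35%; an ester pyrolysis (syn elimination of an acid from a carboxylic or carbonic ester), 54 steps: +9.6 kcal/mol, 53%. Of every 100 steps of this step's class 63 have the bond in C4-C1's place further along at the saddle point, 0 the one in O2-C6's place, and in 37 the two are level or no call can be made; in this step C4-C1 is the further along. In this step's class the bonds have come within 7 points of the class's median in eight of ten or more of the steps: so much to allow for on a next step of the class; less far the more downhill that next step is.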